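What could the forecaster see, and what could it not? It saw the two structures, the bonds that change, the level, the medium and the question asked, and it saw no number of the calculation. You get the same view, so here is the step: `COCc1cccc[n:9]1.N#C[CH2:8][Br:1]>>COCc1cccc[n+:9]1[CH2:8]C#N.[Br-:1]`. The step drawn here, read from left to right, is a Menshutkin-type alkylation of an azine at nitrogen by an alkyl halide. Partner A is `COCc1cccc[n:9]1`, which bears N9, and partner B is `N#C[CH2:8][Br:1]`, which bears Br1 and C8.

Read the drawing with me. Partner A carries a methoxymethyl group on the ring carbon next to N9. Partner B has a cyano group and Br1 on the same carbon, C8. In this step N9-C8 forms and C8-Br1 breaks, and the right side shows a positive charge on N9 and a free bromide ion.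

How would you estimate the barrier from that alone? The forecaster pictured N9 coming in at C8 from the side opposite Br1. It thought that the cyano group would activate C8 and that bromide would be a good leaving group. The forecaster judged that the methoxymethyl group would donate only weakly, and that N9 would attack with roughly the strength of the unsubstituted ring. It reasoned that the same group would stand in the way of the incoming carbon, and that this cost would partly offset the gain from the cyano group. The forecaster concluded that the barrier would come from that balance.

And the saddle point? The forecaster assumed that the carbon-bromine bond would be stretched and that the forming nitrogen-carbon bond would still lie well beyond its final length. It reasoned that bond breaking and bond forming would be about equally advanced, and that the transition state would therefore sit in the middle of the path.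

Now to the calculation. The path runs in one stage, and the saddle point has a single imaginary frequency of 469i cm-1. The optimised structure shows an angle N9-C8-Br1 of 174° at the transition state.

Take the new bond. The path ends with N9-C8 measuring 1.48 Å at the product end of the path, and the saddle point has N9-C8 measuring 2.14 Å at the transition state. The forecast of 2.05 Å for N9-C8 is 0.09 Å shorter than the calculated value and counts as a hit.

What about the bond that breaks? The path opens with C8-Br1 measuring 1.97 Å at the reactant end of the path, and the saddle point has C8-Br1 measuring 2.45 Å at the transition state. The forecast of 2.45 Å for C8-Br1 is exactly the calculated value and counts as a hit.

You need one definition for what comes next: by bond order is meant the Wiberg bond order in the IAO basis, by charge the IAO charge. How far have the two bonds come? The saddle point carries a bond order of 0.33 for N9-C8 at the transition state and a bond order of 0.49 for C8-Br1. N9-C8 has made 35% of its change in bond order, and C8-Br1 has made 50% of its change in bond order. The two forming and breaking bonds have made 43% of their change in bond order on average, with a synchronicity of 0.82 at the transition state. The blind forecast that the transition state would be central holds: the saddle point is central.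

Where has the charge gone by then? Compare a charge of -0.34 e on N9 at the reactant end of the path with a charge of -0.18 e on N9 at the transition state. Then compare a charge of -0.03 e on Br1 at the reactant end of the path with a charge of -0.52 e on Br1 at the transition state. Between the molecules, partner A has given up 0.34 e of charge at the transition state, and partner B has taken up 0.34 e of charge at the transition state.

That leaves the energies. What follows is electronic energy at B3LYP-D3(BJ)/ma-def2-SVP (with p functions on hydrogen) in a conductor-like polarizable continuum model of acetonitrile wherever nothing else is named, with each barrier counted from the separated molecules; the geometries were optimised in that medium too. For the whole step you have a reaction energy of -18.0 kcal/mol in electronic energy between the separate, relaxed molecules of the two sides at B3LYP-D3(BJ)/ma-def2-SVP (with p functions on hydrogen) in a conductor-like polarizable continuum model of acetonitrile. Going from the gas phase to a conductor-like polarizable continuum model of acetonitrile at B3LYP-D3(BJ)/ma-def2-SVP (with p functions on hydrogen), both on the geometries optimised in a conductor-like polarizable continuum model of acetonitrile, in electronic energy, lowers the barrier, counted from the separated molecules, by 6.3 kcal/mol.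

How high is the climb? Single points on the same geometries bring a barrier of 18.1 kcal/mol in electronic energy above the separated molecules at ωB97X-D/def2-TZVP//B3LYP-D3(BJ)/ma-def2-SVP (with p functions on hydrogen) in a conductor-like polarizable continuum model of acetonitrile. Another set brings a barrier of 18.0 kcal/mol in electronic energy above the separated molecules at M06-2X/def2-TZVP//B3LYP-D3(BJ)/ma-def2-SVP (with p functions on hydrogen) in a conductor-like polarizable continuum model of acetonitrile. A third comes out as a barrier of 11.0 kcal/mol in electronic energy above the separated molecules at B3LYP-D3(BJ)/def2-TZVP//B3LYP-D3(BJ)/ma-def2-SVP (with p functions on hydrogen) in a conductor-like polarizable continuum model of acetonitrile. For the geometries' own method, the calculation gives a barrier of 10.3 kcal/mol in electronic energy above the separated molecules at B3LYP-D3(BJ)/ma-def2-SVP (with p functions on hydrogen) in a conductor-like polarizable continuum model of acetonitrile. The blind forecast of 21.0 kcal/mol for the barrier in electronic energy above the separated molecules at B3LYP-D3(BJ)/ma-def2-SVP (with p functions on hydrogen) in a conductor-like polarizable continuum model of acetonitrile lies 10.7 kcal/mol over the calculated value.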